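The oxazol-2-yl member: `[BH3-:5][NH3+:6].c1ccc(/[CH:7]=[N:4]/c2ncco2)cc1>>[BH2:5][NH2:6].c1ccc([CH2:7][NH:4]c2ncco2)cc1`. The 3-furyl member: `[BH3-:5][NH3+:6].c1ccc(/[CH:7]=[N:4]/c2ccoc2)cc1>>[BH2:5][NH2:6].c1ccc([CH2:7][NH:4]c2ccoc2)cc1`. The pair shown is made of two reactions of a single class: from left to right as drawn, a transfer of two hydrogens from an amine borane to an imine each time.

One change separates the two: the group on N4, oxazol-2-yl in the oxazol-2-yl member and 3-furyl in the 3-furyl member. The rest of this drawing note covers both. Left-hand side: the amine borane, with H5 on B5 and H6 on N6, B5 carrying a formal minus charge and N6 a formal plus; and the imine, with C7 bearing a phenyl ring and joined by a double bond to N4. Right-hand side: a molecule of B5 and N6 with two hydrogens on each atom and no formal charges, and an amine in which C7 holds the former H5 and N4 holds the former H6. Two bonds form, H6-N4 and H5-C7. Two break, H6-N6 and B5-H5. C7-N4 drops to a single bond.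

The changed group stands directly on N4, one of the atoms whose bonds change, on both sides of each reaction. Its ring carbon is bonded to N4 and stands one atom away from C7. Both groups are five-membered rings. In the oxazol-2-yl member that ring carbon lies between the ring nitrogen and the ring oxygen. In the 3-furyl member its two ring neighbours are carbons, and the ring holds one oxygen and no nitrogen.

One definition serves both members: right-hand side less left-hand side, taken between the separate, relaxed molecules of the two sides; in the solvent model no structure is relaxed again: reactants and products stand as optimised in the gas phase; reaction energies are ranked with their signs, the more negative being the lower, and not ranked at 1.0 kcal/mol or less apart; the level B3LYP-D3(BJ)/def2-SVP and electronic energy are common to the four reaction energies.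

The reaction energies in the gas phase are -27.1 kcal/mol (the oxazol-2-yl member) and -24.9 kcal/mol (the 3-furyl member): a difference of 2.2 kcal/mol, and the oxazol-2-yl member lies lower.

In a conductor-like polarizable continuum model of acetonitrile the oxazol-2-yl member shows a reaction energy of -16.8 kcal/mol, the 3-furyl member one of -14.4 kcal/mol; the oxazol-2-yl member's reaction energy is the lower of the two, by 2.4 kcal/mol.

The difference, the 3-furyl member's reaction energy less the oxazol-2-yl member's, is itself a reaction energy: that of a formal exchange, the 3-furyl member's reaction run forwards and the oxazol-2-yl member's run backwards.

Between the gas phase and the conductor-like model of acetonitrile the shifts in reaction energy are +10.3 kcal/mol for the oxazol-2-yl member, +10.5 kcal/mol for the 3-furyl member; the difference reads +2.2 kcal/mol in the gas phase and +2.4 kcal/mol in the conductor-like model of acetonitrile and so changes by 0.2 kcal/mol.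

For 151 pairs from 125 reactions of the class, a pair's difference changes by a median of 0.5 kcal/mol, against 10.8 kcal/mol for a reaction energy alone, both as sizes; in eight pairs out of ten the change is 1.1 kcal/mol or less; a lower member is named in the gas phase in 95 pairs; in the conductor-like model of acetonitrile that member stays lower in 91, gives way in none, and the call is too close in 4; that count includes this pair.

If the pair is a new one of this class, the difference in the gas phase serves as the estimate in the conductor-like model of acetonitrile, to within 1.1 kcal/mol eight times out of ten; in 91 of the 95 ranked pairs the lower member stays the same; the 0.5 kcal/mol of a difference compares with 10.8 kcal/mol for a reaction energy on its own: at least double; the accuracy of the continuum model is not what these counts test.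

For this pair the rule is off by 0.2 kcal/mol, a miss within the 1.1 kcal/mol that covers eight pairs in ten; and the oxazol-2-yl member keeps the lower reaction energy from the gas phase to the conductor-like model of acetonitrile.

How often such an estimate holds was counted on some computed cases of the class; for further cases it may hold less often.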